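On seeing the two structures, the forecaster thought of a thermal ring closure between two double bonds, and it reasoned that such a closure should be costly whatever the substituents. Let us put the pieces on the board. We have `C[CH:9]=[O:8]` and `N[CH:4]=[CH2:6]`, and the product is the four-membered ring `C[CH:9]1[O:8][CH2:6][CH:4]1N`. Two new bonds are drawn: C9-C4 forms and O8-C6 forms. The methyl group sits on C9 and the amino group on C4, and the four reacting atoms make up the ring at the saddle point.

The forecaster argued that the amino group should make the terminal carbon C6 the nucleophilic site of the alkene, and it reasoned that C9 should be the electrophilic site of the aldehyde. The forecaster reasoned that the pairing at hand would join the ill-suited ends, so that the natural charge flow could give no help. The forecaster judged that the methyl group would not help either. The barrier was expected to stand above those of ordinary polar additions.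

On geometry, the forecaster pictured both new bonds partly made at one saddle point, though unevenly. The forecaster argued that two carbons should overlap at moderate distance, and it thought that the nitrogen lone pair could support positive character on C4. It expected a closer contact for the carbon-carbon pair and a wider one for the oxygen-carbon pair. The forecaster concluded that the transition state would be central.

Now we turn to the calculation.

The saddle point and the energies are the RGD1 data set's: electronic energies at B3LYP-D3/TZVP in the gas phase, each side as the set optimised it, each molecule on its own. The set assigned the saddle point to this reaction with a trained classifier and reports no path followed from it at a DFT level. Bond orders (Wiberg, IAO basis) and IAO charges are ours, at B3LYP-D3(BJ)/def2-SVP on the set's geometries.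

We look at the ring of four atoms as it stands at the saddle point. The calculation gives C9-C4 at 1.98 Å and O8-C6 at 2.01 Å at the transition state. For the bond orders of the two new contacts, the bond order of C9-C4 at the transition state, 0.44, is larger than that of O8-C6, 0.35. The two former double bonds appear as C4-C6 with a bond order of 1.24 at the transition state and C9-O8 with a bond order of 1.24. On the shares of change: C9-C4 has made 45% of its change in bond order, and O8-C6 has made 36% of its change in bond order. The charges the calculation gives on the aldehyde atoms are -0.58 e on O8 and 0.27 e on C9. On the alkene carbons it gives -0.16 e on C4 and -0.03 e on C6.

Next we write down the energies. The calculation gives a 65.8 kcal/mol barrier above the separate reactants. For the balance of the two sides it gives a reaction energy of 4.4 kcal/mol. For the ring opening it gives a 61.4 kcal/mol reverse barrier above the product.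

We go through the items one at a time. On the carbon-carbon contact: the blind forecast of 2.15 Å for C9-C4 at the transition state came out 0.17 Å too long. On the oxygen-carbon contact: the forecast of 2.30 Å for O8-C6 came out 0.29 Å too long. On the position of the saddle point: the blind forecast that the transition state would be central holds: this is a central transition state. On the height: the blind forecast of 45.0 kcal/mol for the barrier came out 20.8 kcal/mol too low.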